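For the step `CC(=O)[N-:3][N+:4](C)=[CH2:5].OC[C:8]#[CH:9]>>CC(=O)[N:3]1[N:4](C)[CH2:5][C:8](CO)=[CH:9]1`, which bonds are new on the product side, between which atoms, and what stands at those atoms?

In the molecule with the two nitrogens, N3 bears the formal negative charge and an acetyl group, N4 bears the formal positive charge and a methyl group, and C5 is a methylene end joined to N4 by a double bond. In the other molecule, C8 and C9 share a triple bond; C8 carries a hydroxymethyl group, and C9, the terminal carbon, carries one hydrogen.

As drawn, from left to right, this step is a 1,3-dipolar cycloaddition of an azomethine imine to an alkyne.

The product is a neutral molecule with a five-membered ring of N3, N4, C5, C8 and C9. Two bonds are new: C5-C8 forms between the methylene end and the alkyne carbon with the hydroxymethyl group, and N3-C9 forms between the nitrogen with the acetyl group and the terminal carbon. No bond between two atoms is gone on the product side: C5-N4 drops to a single bond, and C8-C9 is a double bond in the product where the reactant has a triple bond. The hydroxymethyl group stands on the ring carbon bonded to C5, and the hydrogen stands on the ring carbon bonded to N3.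

All energies are electronic energies in the gas phase; each reaction energy is taken between the separate, relaxed molecules of the two sides; both levels are run on one set of geometries, from B3LYP-D3(BJ)/def2-SVP. From B3LYP/def2-SVP to B3LYP-D3(BJ)/def2-SVP this step's reaction energy goes from -59.0 kcal/mol to -66.2 kcal/mol; the shift is -7.2 kcal/mol. Among the 137 steps counted for this class, the median shift is -7.9 kcal/mol, with eight of ten between -9.4 kcal/mol and -6.8 kcal/mol; this step is among those counted and lies inside that span. Given a further step of the class, its reaction energy at B3LYP/def2-SVP less 7.9 kcal/mol stands for the one at B3LYP-D3(BJ)/def2-SVP, with a margin of 1.5 kcal/mol, that span's farthest reach from its median; the margin is on the shift between the two levels alone, not on how accurate either level is. Applied to this step, the rule turns -59.0 kcal/mol into -66.9 kcal/mol (less 7.9 kcal/mol), where B3LYP-D3(BJ)/def2-SVP gives -66.2 kcal/mol, 0.7 kcal/mol away, inside the margin.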